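Bonds to make and break, straight off `C[C:7]1=[C:10](Cl)[C:1](=[O:5])[C:4](=[O:9])[O:6]1>>C[C:7]([C:10](Cl)=[C:1]=[O:5])=[O:6].[C-:4]#[O+:9]`: O6-C4 and C4-C1 break, and everything else is a change of order along bonds already in place. As drawn, from left to right, this step is a loss of carbon monoxide from a furan-2,3-dione to an alpha-oxoketene.

Reactant first, so I can find my way round it later. It is a five-membered ring of four carbons and one oxygen. Going round: C7, C10, C1, C4, O6, and back to C7. C7 carries the methyl group and the ring oxygen O6, and it is double-bonded to C10. C10 carries the chlorine. C1 is a ring carbonyl carbon with O5 on it. C4 is the neighbouring carbonyl carbon with O9 on it, and O6 closes the ring onto it, so the two carbonyl groups sit side by side, joined by C4-C1. The hydrogens of the molecule are all on the methyl group. Note C4: it has three partners, C1, O6 and O9, and two of those three bonds are the ones that break, leaving C4 bonded to O9 alone.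

Now the products. Breaking O6-C4 and C4-C1 opens the ring and releases C4 as carbon monoxide, with C4-O9 rising to a triple bond. The other product is an open chain: O6-C7 rises to a double bond, C10-C7 drops to a single bond, and C1-C10 rises to a double bond. C7 is now a ketone carbon bearing the methyl group. C10 keeps its chlorine and links C7 to the ketene carbon C1, which holds both O5 and C10 by double bonds.

Geometries from B3LYP-D3(BJ)/def2-SVP; on them electronic energies in the gas phase, barriers from the reactant at its lowest located minimum. The barrier of this step: 31.2 kcal/mol at B3LYP/def2-SVP; 30.7 kcal/mol at B3LYP-D3(BJ)/def2-SVP; the move, -0.5 kcal/mol. Its class, 219 steps computed alike, has a median of -0.5 kcal/mol for that change, with eight of ten from -1.0 kcal/mol to -0.2 kcal/mol: this step lies inside that span. The class's median move, -0.5 kcal/mol, is small: what counts on a next step of this class computed alike is the allowance: the barrier at B3LYP/def2-SVP with the median added came within 0.5 kcal/mol of the barrier at B3LYP-D3(BJ)/def2-SVP in eight of ten or more of these steps. On this step itself 31.2 kcal/mol with the median added gives 30.7 kcal/mol, 0.0 kcal/mol from the 30.7 kcal/mol at B3LYP-D3(BJ)/def2-SVP: within that allowance.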